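Question: for the step `CC(=O)[C:8](=[O:4])[CH:9]=O>>CC([O-])=[C:8]=[O+:4][CH:9]=O`, how does the barrier move when the level of theory is changed while the structures stay as optimised?

Answer. The bonds change within a ring of three atoms at the saddle point, made up of C8, O4 and C9. In the reactant `CC(=O)[C:8](=[O:4])[CH:9]=O` the carbonyl carbon C8 carries the oxygen O4 and is joined to the formyl carbon C9. In the product `CC([O-])=[C:8]=[O+:4][CH:9]=O` the formyl group stands on O4. Two bonds must change for this: O4-C9 forms and C8-C9 breaks. The formyl group thus moves from carbon to the neighbouring oxygen. As drawn, the product bears a positive formal charge on O4 and a negative one on the oxygen next to the methyl group, while the reactant has no formal charges.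

The saddle point and the minima on both sides of it were optimised at B3LYP-D3(BJ)/def2-SVP in the gas phase; every other level is a single point on those structures. What is open? How high is the climb to the three-membered ring? In which direction, and by how much, does the number shift with each change of level?

One convention is needed for every energy: barriers are counted from the minimum at the reactant end of the path; unless something else is named they are given in electronic energy, in the gas phase, at B3LYP-D3(BJ)/def2-SVP.

The shifts come ahead of the barriers themselves, and the dispersion term is taken as the opening item. The calculation gives that at B3LYP-D3(BJ)/def2-SVP, in electronic energy, the D3(BJ) dispersion term raises the barrier, counted from the minimum at the reactant end of the path, by 1.1 kcal/mol. The next level in the series is M06-2X with the triple-zeta basis set, and here the calculation finds that going from B3LYP-D3(BJ)/def2-SVP to M06-2X/def2-TZVP//B3LYP-D3(BJ)/def2-SVP, in electronic energy in the gas phase, lowers the barrier, counted from the minimum at the reactant end of the path, by 1.7 kcal/mol. For the remaining level, going from B3LYP-D3(BJ)/def2-SVP to ωB97M-V/def2-TZVP//B3LYP-D3(BJ)/def2-SVP, in electronic energy in the gas phase, lowers the barrier, counted from the minimum at the reactant end of the path, by 2.2 kcal/mol.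

Now the barriers, in the same order of levels. According to the calculation, the barrier in electronic energy above the minimum at the reactant end of the path in the gas phase, always with the saddle point and the minima on both sides as optimised at B3LYP-D3(BJ)/def2-SVP, comes to 59.2 kcal/mol at B3LYP-D3(BJ)/def2-SVP, 58.1 kcal/mol at B3LYP/def2-SVP, 57.5 kcal/mol at M06-2X/def2-TZVP and 57.0 kcal/mol at ωB97M-V/def2-TZVP.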